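`O=[C:3]1[O:1][CH2:8][C@@H:4]1O`

The ring of four atoms in which the bonds of this step change, C3, C4, C8 and O1 at the saddle point, belongs to the reaction `O=[C:3]1[O:1][CH2:8][C@@H:4]1O>>[O:1]=[CH2:8].O=[C:3]=[CH:4]O`. A carbon-carbon bond breaks, a carbon-oxygen bond breaks, a carbon-carbon single bond becomes a double bond and a carbon-oxygen single bond becomes a double bond: this pattern the step shares with the other members of its class, steps that start from one molecule, all from two public data sets, all recomputed at one level. In the steps of one class the same bonds change and the same ones share an atom; the members have at most 9 non-hydrogen atoms. The reactant `O=[C:3]1[O:1][CH2:8][C@@H:4]1O` is a lactone with a ring of four members, drawn in the sequence O1, C3, C4, C8. C3 is the carbonyl carbon of the ester group: it bears the oxygen outside the ring and joins the ring oxygen O1 to C4. C8 is a methylene carbon between O1 and C4. C4 is the one stereocentre as drawn, and it bears a hydroxyl group and one hydrogen. The carbon-carbon bond that breaks is C4-C8, and the carbon-oxygen bond that breaks is O1-C3. These two bonds share no atom. C8-O1 rises to a double bond, and O1 with C8 and its two hydrogens is formaldehyde `C=O`. C4-C3 rises to a double bond, and hydroxyketene `O=[C:3]=[CH:4]O` is the second product: C3 now bears two double bonds, one to C4 and one to its own oxygen, and C4, with its hydroxyl group and hydrogen, is a stereocentre no longer. Measured from the minimum at the reactant end of the path, the two barriers share one level, B3LYP-D3(BJ)/def2-SVP in the gas phase, which also gave geometries and harmonic frequencies; in this class one molecule passes through the saddle point. The energy that vibrations keep at absolute zero, the zero-point energy, differs between starting point and saddle point: that difference is added to the electronic barrier. For this step the calculation gives 54.6 kcal/mol in electronic energy and 51.1 kcal/mol with zero-point energy: its correction is -3.5 kcal/mol. 90 of this class's steps give a median correction of -3.1 kcal/mol; their middle four fifths span -4.0 kcal/mol to -2.4 kcal/mol; the step told here lies inside that range. With 3.1 kcal/mol taken off, the electronic barrier met the barrier with zero-point energy within 0.9 kcal/mol in at least four of five counted steps; the same serves for a further step of the class. Applied here the rule yields 51.5 kcal/mol, the calculation 51.1 kcal/mol; that leaves 0.4 kcal/mol, which is inside the margin.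

How often such an estimate holds was counted on some computed cases of the class; for further cases it may hold less often.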